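Student: How high is the barrier when the carbon-nitrogen bond of `O=CNO` adds across the double bond of `C/C=C\N`, and what does the saddle point look like?

Let me begin with what a forecaster could see before any number existed, and what it had to do without. It saw the two reactants, `C/[CH:8]=[CH:7]\N` and `O=[CH:5][NH:2]O`, and the one product, `C[CH:8]([CH:7](N)[CH:5]=O)[NH:2]O`. It was also told which bonds change. It had no energy, no distance and no bond order of the calculation.

The drawn structures say this much. C7 bears the amino group and C8 bears the methyl group. C5 is the carbonyl carbon, and N2 bears the hydroxyl group. C7-C5 forms and C8-N2 forms, while N2-C5 breaks. C7-C8 drops to a single bond. The four reacting atoms close a ring of four at the transition state.

Now the forecaster's reasoning. The forecaster reasoned that a closed ring of four reacting atoms is an awkward shape with poorly matched orbitals. It reasoned further that the polarity of the two reactants would be mismatched. The forecaster pictured C8 as the electron-rich end of the double bond and C7 as the poorer end. It thought of C5 as the electrophilic end of the other reactant and of N2 as the nucleophilic one. The forming bonds would then join like with like, so the forecaster expected no help from a separation of charge. The forecaster concluded that the barrier should be a high one. On geometry, the forecaster argued that the strong N2-C5 bond would resist cleavage until the new bonds were largely made. It expected the two forming distances to lie close to one another, with that of C7-C5 the shorter. The forecaster judged that the transition state would be central.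

Next, the calculation, geometry before energy. At the saddle point it gives lengths of 1.78 Å for C7-C5 and 2.14 Å for C8-N2 and 1.55 Å for N2-C5 at the transition state. The two forming distances lie further apart than the forecaster expected. To speak of how far each bond has changed a convention is needed: the bond orders are of Wiberg's kind, in the IAO basis and the charges are IAO charges, at B3LYP-D3(BJ)/def2-SVP on the data set's geometries. For the two forming bonds, the bond order of C7-C5 at the transition state, 0.60, is larger than that of C8-N2, 0.32. The breaking bond keeps an N2-C5 bond order of 0.83 at the transition state, and the former double bond shows a C7-C8 bond order of 1.21. In shares of the change, C7-C5 stands at 62% of its change in bond order, and C8-N2 stands at 32% of its change in bond order. For the breaking bond, N2-C5 stands at 35% of its change in bond order. Over the three, on average the three forming and breaking bonds stand at 43% of their change in bond order.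

Now the energies, with their convention: the level is B3LYP-D3/TZVP in the gas phase and the energies are given in electronic energy, unless something else is named; a barrier is counted from the separate reactants, each as the data set optimised it on its own. The energies are the RGD1 data set's own, at B3LYP-D3/TZVP; the set assigned the saddle point to this reaction with a trained classifier and reports no path followed from it at a DFT level; bond orders and charges are ours, at B3LYP-D3(BJ)/def2-SVP on the data set's geometries. For the forward step the calculation gives a barrier of 45.1 kcal/mol in electronic energy at B3LYP-D3/TZVP in the gas phase (above the separate reactants, each as the data set optimised it on its own). Between the two sides it gives a reaction energy of -4.9 kcal/mol in electronic energy at B3LYP-D3/TZVP in the gas phase (between the molecules of the two sides, each as the data set optimised it on its own). For the way back it gives a 50.0 kcal/mol reverse barrier in electronic energy at B3LYP-D3/TZVP in the gas phase (above the product as the data set optimised it on its own).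

That leaves the verdicts, item by item. On the height: the blind forecast of 55.0 kcal/mol for the barrier in electronic energy at B3LYP-D3/TZVP in the gas phase (above the separate reactants, each as the data set optimised it on its own) came out 9.9 kcal/mol too high. On the carbon-carbon distance: the blind forecast of 2.05 Å for C7-C5 at the transition state came out 0.27 Å too long. On the carbon-nitrogen distance: the forecast of 2.15 Å for C8-N2 came out 0.01 Å too long, which counts as a hit. On the place of the saddle point between the two sides: the blind forecast that the transition state would be central holds: this is a central transition state.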